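The forecaster thought of a single addition across the carbon-nitrogen double bond, with the polarity reversed. I look at the same two structures and commit to what is drawn. Partner A is `C[OH:7]`, which bears H7 and O7, and partner B is `[H]/[N:1]=[CH:8]\C(N)NN`, which bears N1 and C8. The N1-O7 bond forms. The C8-H7 bond forms. O7-H7 breaks. C8-N1 drops to a single bond. The reacting atoms make a ring of four atoms at the transition state. I commit to that reading and go on.

Now I walk through the forecast, one step at a time. The forecaster reasoned that this tight ring would be costly. It reasoned that H7 would have to migrate inside the ring while the heavy atoms approached. The forecaster argued that the mismatch of polarity would add to the cost. The electrophilic carbon would receive a protic hydrogen, and the basic nitrogen would receive the oxygen. The forecaster expected no lone pair on the substrate to help the transfer. From all this it guessed a figure for the barrier.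

The position of the transition state was the next guess. The forecaster judged the trade of bonds unfavourable. The strong O7-H7 bond and the pi part of C8-N1 would be spent, and C8-H7 and a weak N1-O7 single bond would be gained. The forecaster concluded that the transition state would be late. It expected the forming bonds to be advanced there. It expected N1-O7 to sit close to its final single-bond value. It expected O7-H7 to be strongly stretched, with H7 on its way to C8.

I turn to the calculation, and height comes first. What follows is electronic energy at ωB97M-V/def2-TZVP on geometries from B3LYP-D3(BJ)/def2-SVP in the gas phase wherever nothing else is named, with each barrier counted from the separated molecules. How high is the step? With the saddle point and the minima on both sides kept as optimised at B3LYP-D3(BJ)/def2-SVP, the barrier in electronic energy above the separated molecules in the gas phase comes to 65.8 kcal/mol at B3LYP-D3(BJ)/def2-SVP, 81.4 kcal/mol at M06-2X/def2-TZVP and 77.3 kcal/mol at ωB97M-V/def2-TZVP. The blind forecast of 54.0 kcal/mol for the barrier in electronic energy above the separated molecules at ωB97M-V/def2-TZVP//B3LYP-D3(BJ)/def2-SVP in the gas phase was 23.3 kcal/mol too low.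

I split that climb between the two partners. The 58.3 kcal/mol of electronic energy to distort partner A, the 16.3 kcal/mol of electronic energy to distort partner B and the electronic interaction energy of -8.8 kcal/mol between them add up to the barrier of 65.8 kcal/mol in electronic energy above the separated molecules at B3LYP-D3(BJ)/def2-SVP in the gas phase. The electronic distortion energy of partner A at B3LYP-D3(BJ)/def2-SVP in the gas phase, 58.3 kcal/mol, is larger than that of partner B, 16.3 kcal/mol. How many stages does the path have? The path has a single stage.

Now I measure the bonds, starting with the one between oxygen and nitrogen. The calculation takes its yardstick from N1-O7 measuring 1.44 Å at the product end of the path. The optimised structure has N1-O7 measuring 2.03 Å at the transition state. The forecast of 1.75 Å for N1-O7 was 0.28 Å too short.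

Next I take the bond that breaks. The path opens with O7-H7 measuring 0.98 Å at the reactant end of the path. The optimised structure then has O7-H7 measuring 1.43 Å at the transition state. The forecast of 1.30 Å for O7-H7 was 0.13 Å too short.

On the carbon side I read C8-H7 measuring 1.28 Å, and then C8-H7 measuring 1.10 Å at the product end of the path.

I want one more kind of number. By bond order is meant the Wiberg bond order in the IAO basis, by charge the IAO charge, at B3LYP-D3(BJ)/def2-SVP. The optimised structure carries C8-H7 with a bond order of 0.53 at the transition state, N1-O7 with a bond order of 0.52 and O7-H7 with a bond order of 0.32. Beside these stands C8-N1 with a bond order of 1.33. For the carbon I note a charge of 0.05 e on C8 at the reactant end of the path and a charge of -0.18 e on C8 at the transition state. For the nitrogen I note a charge of -0.42 e on N1 at the reactant end of the path and a charge of -0.22 e on N1 at the transition state.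

Now the progress of each bond. C8-H7 has made 56% of its change in bond order, and N1-O7 has made 53% of its change in bond order. O7-H7 has made 60% of its change in bond order. The three forming and breaking bonds have made 56% of their change in bond order on average. The blind forecast that the transition state would be late does not hold: this is a central transition state.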